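`Nc1nc(N2C[CH2:4][N:3]([C:5](=[O:1])[CH:2](Cl)[Cl:6])[CH2:7]C2)nc2nc(-c3ccco3)nn12`

I start at the furan ring, at the far end. It sits on a fused pair of rings full of nitrogen, and that core carries an amino group. From the core I step onto a piperazine ring through its nitrogen. I cross the ring by C4 or C7 and reach N3. N3 carries C5, and C5 bears O1 and C2. C2 holds Cl6 and another chlorine. The moving part is C5-N3. The motion is a rotation around the carbon-nitrogen bond of a tertiary amide. I note my source before anything else. The origin of energies and geometries is the neural network potential OrbMol v2.

The forecaster saw only the drawing and the motion. The forecaster reasoned that the turn had to break a partial double bond, with the lone pair of N3 feeding the carbonyl until the ring stood across the carbonyl plane. The dichloromethyl group pulled electrons from C5 and made it a stronger acceptor, which argued for a slightly higher barrier than in a plain acetyl amide. Its bulk against the ring methylene on its own side argued the other way, as twisting relieved that strain, and the forecaster settled on a moderate value for a bare molecule in the gas phase. C4 and C7 looked like equivalent ring methylenes, with the distant fused group breaking the symmetry only weakly, and the energy change looked close to zero. The axis was pictured as stretching at the saddle toward a single bond to a pyramidal nitrogen.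

Now the numbers. Barriers start from the first minimum, in gas-phase electronic energy. The calculation puts a saddle point 18.7 kcal/mol above the start. The path was followed from a single starting conformer. For the barrier the guess came to 16.0 kcal/mol, 2.7 kcal/mol too low. The step ends 2.4 kcal/mol above its start. That leaves 16.3 kcal/mol for the reverse step. The forecast of 0.1 kcal/mol for the end minus the start lay 2.3 kcal/mol too low. Next I follow the atoms. The drawing makes C4 and C7 equivalent: the two ends differ only in how the rest is folded. C4 and C7 trade places: C4 is on the side of O1 before the turn, C7 after the turn. The torsion angle O1-C5-N3-C4 reads 60° at the saddle, against about 0° before the turn and about 180° after the turn. The dihedral angle O1-C5-N3-C7 runs from about -175° before the turn to -66° in the transition structure and to about 5° after the turn. At the transition state both groups on N3 lean toward O1, one on each face of the carbonyl plane. I check my ruler. Before the turn C5-N3 is 1.35 Å, at the saddle point 1.43 Å, after the turn 1.36 Å. The guess for the axis at the transition state, 1.44 Å, came out 0.01 Å too long. The angle sum at N3 moves from 360° through about 335° at the transition state to 360°. C5-O1 passes from 1.22 Å before the turn to 1.20 Å at the transition state and to 1.21 Å after the turn. Before the turn C5-C2 is 1.53 Å, at the transition state 1.53 Å, after the turn 1.54 Å. C5-C2 turns as well on the way. At the transition state the dihedral angle N3-C5-C2-Cl6 comes to -69°; it is about 55° before the turn and about -165° after the turn. The potential imitates ωB97M-V in def2-TZVPD. I stop at this path. Only one of the two ways over the top was followed.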